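As drawn in `N#CC[N:6]=[N+:7]=[N-:2].c1cncc(C[C:5]#[CH:9])c1>>N#CC[n:6]1[n:7][n:2][c:5](Cc2cccnc2)[cH:9]1`, the nitrogen N6 of the azide carries a cyanomethyl group: a methylene carbon stands between N6 and the cyano group. C5 of the alkyne carries a methylene group, and this links it to a pyridine ring at the ring carbon separated from the ring nitrogen by one carbon atom. C9, the other alkyne carbon, is terminal and bears one hydrogen. The first molecule is an organic azide, a chain of three nitrogens: N6, then the central N7 with a formal positive charge, then the terminal N2 with a formal negative charge. The second molecule is a terminal alkyne with its triple bond between C5 and C9. Two bonds form and none breaks in the drawing: N6-C9 forms between the substituted nitrogen of the azide and the terminal carbon of the alkyne, and N2-C5 forms between the terminal nitrogen of the azide and the substituted carbon of the alkyne. The product has a new five-membered triazole ring of N6, N7, N2, C5 and C9, in which the former triple bond C9-C5 is now a ring bond. The numbers of 37 reactions of our own computing, each, as drawn, a 1,3-dipolar cycloaddition of an azide to an alkyne, stand together on a card (a summary in numbers, counted over reactions of one class) of this reaction's class; all of them pair an azide with a terminal alkyne; the card takes, of each reaction, the path that bonds the substituted carbon of the alkyne to the terminal nitrogen of the azide. From one of the card's reactions to the next the group on the azide's nitrogen and the group on the methylene carbon beside a terminal triple bond change; nothing else that is drawn differs among them. A barrier counts from the separated molecules; all energies are electronic, at ωB97M-V/def2-TZVP//B3LYP-D3(BJ)/def2-SVP in the gas phase. Half of the card's barriers lie under 19.4 kcal/mol, half over it; the middle eight tenths reach from 17.6 kcal/mol to 20.5 kcal/mol. On its own members, one left out at a time, the card's estimate errs by 0.8 kcal/mol on the mean and stays within two kcal/mol for 89% of them. The estimate for this reaction is 19.4 kcal/mol: the median of the members beside it. Calculated, this reaction's barrier is 19.4 kcal/mol. Against the card's middle eight tenths this barrier lies inside the span. The estimate came out exactly right, to the tenth; the card's mean error is 0.8 kcal/mol. At the saddle point, for N6-C9 the card's middle eight tenths run from 2.15 Å to 2.21 Å, the card's estimate is 2.18 Å, the calculated length 2.21 Å; for N2-C5 the card's middle eight tenths run from 2.17 Å to 2.24 Å, the card's estimate is 2.20 Å, the calculated length 2.18 Å. Estimate and calculation alike have the two forming bonds equally long to within 0.03 Å.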